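The structures first: `C[C:1]#[N+:6][CH-:5]/[C:4](C)=[N:8]/c1ccc(F)cc1>>C[c:1]1[n:6][cH:5][c:4](C)[n:8]1-c1ccc(F)cc1`. C1 carries a methyl group and is triple-bonded to N6, which holds the formal positive charge. C5 sits next to N6, bears one hydrogen and holds the formal negative charge. C4 is bonded to C5, carries the second methyl group and is double-bonded to N8, and N8 carries the fluorophenyl ring. The step drawn here, read from left to right, is a ring closure of a C-imidoyl nitrile ylide to an imidazole.

The C1-N8 bond forms and closes a five-membered ring of C1, N6, C5, C4 and N8. As drawn, C1-N6 drops from a triple to a double bond, C4-N8 drops to a single bond and C5-C4 rises to a double bond, and the product holds neither formal charge.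

What I want to pin down: how high is the barrier? When I write "the barrier", which kind of energy do I mean, and from which zero do I count? It is one saddle point with several correct numbers, so they all go in one place.

Convention for these notes: unless something else is named, an energy here is an electronic energy at ωB97M-V/def2-TZVP on geometries from B3LYP-D3(BJ)/def2-SVP in the gas phase, and a barrier is counted from the reactant at its lowest located minimum. Starting from the bare electronic energy, the step has a barrier in electronic energy above the reactant at its lowest located minimum at ωB97M-V/def2-TZVP//B3LYP-D3(BJ)/def2-SVP in the gas phase that comes to 1.1 kcal/mol.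

One kind of energy on, the step carries a barrier in electronic energy with zero-point energy above the reactant at its lowest located minimum at ωB97M-V/def2-TZVP//B3LYP-D3(BJ)/def2-SVP in the gas phase that comes to 0.9 kcal/mol. Going from electronic energy to electronic energy with zero-point energy at B3LYP-D3(BJ)/def2-SVP in the gas phase moves the barrier, counted from the reactant at its lowest located minimum, by 0.2 kcal/mol, which counts as about the same.

The enthalpy of activation is the heat content of the saddle point minus that of the reactant, with zero-point and thermal terms in both. For this step I note a barrier in enthalpy above the reactant at its lowest located minimum at ωB97M-V/def2-TZVP//B3LYP-D3(BJ)/def2-SVP in the gas phase that comes to 0.3 kcal/mol. Going from electronic energy to enthalpy at B3LYP-D3(BJ)/def2-SVP in the gas phase moves the barrier, counted from the reactant at its lowest located minimum, by 0.8 kcal/mol, which counts as about the same.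

Free energy comes next, and the step carries a barrier in free energy (harmonic, 1 atm) above the reactant at its lowest located minimum at ωB97M-V/def2-TZVP//B3LYP-D3(BJ)/def2-SVP in the gas phase that comes to 2.6 kcal/mol. Going from electronic energy to free energy (harmonic, 1 atm) at B3LYP-D3(BJ)/def2-SVP in the gas phase raises the barrier, counted from the reactant at its lowest located minimum, by 1.5 kcal/mol.

Now the treatment of low modes: the step carries a barrier in free energy (low modes after Grimme, 1 atm) above the reactant at its lowest located minimum at ωB97M-V/def2-TZVP//B3LYP-D3(BJ)/def2-SVP in the gas phase that comes to 1.8 kcal/mol. Going from electronic energy to free energy (low modes after Grimme, 1 atm) at B3LYP-D3(BJ)/def2-SVP in the gas phase moves the barrier, counted from the reactant at its lowest located minimum, by 0.7 kcal/mol, which counts as about the same.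

Then the standard state, for each treatment of the modes. I write down a barrier in free energy (harmonic, 1 M) above the reactant at its lowest located minimum at ωB97M-V/def2-TZVP//B3LYP-D3(BJ)/def2-SVP in the gas phase that comes to 2.6 kcal/mol. Beside it goes a barrier in free energy (low modes after Grimme, 1 M) above the reactant at its lowest located minimum at ωB97M-V/def2-TZVP//B3LYP-D3(BJ)/def2-SVP in the gas phase that comes to 1.8 kcal/mol.

Now the zero. One molecule reacts here, so the count involves a single species. The minimum at the reactant end of the path is a starting point of its own, and from there the step has a barrier in electronic energy above the minimum at the reactant end of the path at ωB97M-V/def2-TZVP//B3LYP-D3(BJ)/def2-SVP in the gas phase that comes to 1.1 kcal/mol.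

Where does the step lead? The ring closure shows a reaction energy of -56.9 kcal/mol in electronic energy between the minima at the two ends of the path at B3LYP-D3(BJ)/def2-SVP in the gas phase. The step has a reaction energy of -64.3 kcal/mol in electronic energy between the minima at the two ends of the path at ωB97M-V/def2-TZVP//B3LYP-D3(BJ)/def2-SVP in the gas phase.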